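`Br[C:5]#[N+:7][O-:4].COC[CH:9]=[CH2:2]>>COC[C@H:9]1[O:4][N:7]=[C:5](Br)[CH2:2]1`

`[CH:5]#[N+:7][O-:4].COC[CH:9]=[CH2:2]>>COC[C@H:9]1[O:4][N:7]=[CH:5][CH2:2]1`

As drawn, from left to right, either reaction is a 1,3-dipolar cycloaddition of a nitrile oxide to an alkene.

The single change between the two structures is the group on C5: a bromine atom in the bromo member, a hydrogen atom in the hydrogen member. C5 is itself a reacting atom: the changed group sits directly on an atom that takes a new bond. In each member one molecule is a nitrile oxide, in which C5 is triple-bonded to N7 and N7 carries O4, with a formal positive charge on N7 and a formal negative charge on O4. The partner, the same in both members, is methyl allyl ether, whose double bond joins the terminal methylene carbon C2 to C9, and C9 bears the methoxymethyl group. Two bonds form, C5-C2 and O4-C9; no bond breaks as drawn. C5-N7 drops to a double bond and C2-C9 drops to a single bond. Each product is a five-membered isoxazoline ring of O4, N7, C5, C2 and C9, with the bromine or hydrogen on C5 and the methoxymethyl group on C9.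

A gap is called only where it is larger than 1.0 kcal/mol; the level and the medium stay the same throughout: B3LYP-D3(BJ)/def2-SVP, in the gas phase; no structure is optimised anew for the other kind of energy: geometries and harmonic frequencies are those of B3LYP-D3(BJ)/def2-SVP; either member's barrier starts from the separated molecules; for the free energies every molecule counts as an ideal gas at 1 atm and 298.15 K; two freely moving molecules have become one body at the saddle point, which trades translation and rotation for vibration, and the free energy counts this trade where the electronic energy does not.

The bromo member's barrier stands at 5.2 kcal/mol and the hydrogen member's at 9.6 kcal/mol in electronic energy; the gap is 4.4 kcal/mol, and the lower barrier is the bromo member's.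

In free energy the calculation gives 17.7 kcal/mol for the bromo member and 21.9 kcal/mol for the hydrogen member: the two lie 4.2 kcal/mol apart, and the bromo member has the lower barrier.

The barriers move by +12.5 kcal/mol for the bromo member and by +12.3 kcal/mol for the hydrogen member between electronic energy and free energy; the hydrogen member's barrier less the bromo member's makes a gap of +4.4 kcal/mol before the change and of +4.2 kcal/mol after, a move of 0.2 kcal/mol.

Across 781 counted pairs of 884 reactions in this class, the median size of a barrier's move is 13.0 kcal/mol, that of a gap's move 0.4 kcal/mol; 0.8 kcal/mol or less is the move of eight gaps in ten; of the 445 pairs whose gap is called in electronic energy, the order in free energy is the same in 367, the reverse in none and too close to call in 78; the count takes in this pair too.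

Turning to a further pair of the class, carry the gap over from electronic energy to free energy unchanged and allow 0.8 kcal/mol, which covers eight cases of ten; the barriers themselves move at least twice as far: 13.0 kcal/mol in the median against 0.4 kcal/mol; none of these numbers says how accurate the harmonic treatment is.

For this pair the gap's move is 0.2 kcal/mol: within the 0.8 kcal/mol that covers eight cases of ten; the pair's order holds: the bromo member has the lower barrier in electronic energy and in free energy.

How often such an estimate holds was counted on some computed cases of the class; for further cases it may hold less often.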